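`C[CH:3]([C:6](N)=O)[CH2:4][O:7]O`

Look with me at a ring of four reacting atoms at the saddle point: C3, C4, O7 and C6. The step it belongs to is `C[CH:3]([C:6](N)=O)[CH2:4][O:7]O>>N[C:6](=O)[O:7]O.C[CH:3]=[CH2:4]`.

What can you read off the drawing? In the reactant, C3 carries a methyl group, the amide carbon C6 and the methylene carbon C4, while C4 carries O7, and O7 is joined to a second oxygen that bears the hydrogen. Which bonds must change? C6-O7 forms, C3-C6 breaks, C4-O7 breaks, and C3-C4 rises to a double bond. One molecule gives two: `NC(=O)OO` and `C=CC`.

The saddle point and the minima on both sides were optimised at B3LYP-D3(BJ)/def2-SVP, and every other level you meet today is a single point on those geometries. Two questions are open. How high is the barrier? And how far does that number differ from level to level?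

Unless something else is named, an energy here is an electronic energy at B3LYP-D3(BJ)/def2-SVP in the gas phase, and a barrier is counted from the minimum at the reactant end of the path. What does the climb come to? The calculation gives a barrier of 70.4 kcal/mol in electronic energy above the minimum at the reactant end of the path at B3LYP-D3(BJ)/def2-SVP in the gas phase. Now change the level on those same geometries, and you get a barrier of 75.1 kcal/mol in electronic energy above the minimum at the reactant end of the path at M06-2X/def2-TZVP//B3LYP-D3(BJ)/def2-SVP in the gas phase. The remaining level comes to a barrier of 73.0 kcal/mol in electronic energy above the minimum at the reactant end of the path at ωB97M-V/def2-TZVP//B3LYP-D3(BJ)/def2-SVP in the gas phase.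

Now the reaction energies. For the step as drawn, you start from a reaction energy of 12.5 kcal/mol in electronic energy between the minima at the two ends of the path at B3LYP-D3(BJ)/def2-SVP in the gas phase. The next level, on the same geometries, assigns it a reaction energy of 11.4 kcal/mol in electronic energy between the minima at the two ends of the path at M06-2X/def2-TZVP//B3LYP-D3(BJ)/def2-SVP in the gas phase. The remaining one assigns it a reaction energy of 11.2 kcal/mol in electronic energy between the minima at the two ends of the path at ωB97M-V/def2-TZVP//B3LYP-D3(BJ)/def2-SVP in the gas phase.

Back to the saddle point, then. How far does each of those two barriers stand from the barrier at the level of the geometry? Set against B3LYP-D3(BJ)/def2-SVP, M06-2X/def2-TZVP//B3LYP-D3(BJ)/def2-SVP raises the barrier, counted from the minimum at the reactant end of the path, by 4.7 kcal/mol, both in electronic energy in the gas phase. Ask the same of the remaining level: set against B3LYP-D3(BJ)/def2-SVP, ωB97M-V/def2-TZVP//B3LYP-D3(BJ)/def2-SVP raises the barrier, counted from the minimum at the reactant end of the path, by 2.6 kcal/mol, both in electronic energy in the gas phase.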